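Which groups sit on the reacting atoms? The reaction as drawn is `C[N-:7][N+:4]#[C:3]c1ccc(F)cc1.C[C:9]#[CH:8]>>C[n:7]1[n:4][c:3](-c2ccc(F)cc2)[c:9](C)[cH:8]1`. In the nitrile imine `C[N-:7][N+:4]#[C:3]c1ccc(F)cc1`, C3 bears a para-fluorophenyl group and N7 bears a methyl group. N4 stands between these two atoms and bears no group at all. In the alkyne `[CH:8]#[C:9]C`, which is propyne, C9 bears a methyl group and C8 bears a single hydrogen. One end of the alkyne therefore carries a carbon substituent, and the other is a terminal end.

What kind of step is this? The step drawn here, read from left to right, is a 1,3-dipolar cycloaddition of a nitrile imine to an alkyne.

Where do the formal charges stand, and how are the atoms linked? N7 carries a formal negative charge and N4 a formal positive charge. C3 is joined to N4 by a triple bond as drawn, and N4 is joined to N7 by a single bond. The chain C3, N4, N7 thus has C3 and N7 as its two ends. C9 and C8 are joined by a triple bond as drawn.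

Which bonds change? Two bonds form: C3-C9 and N7-C8. The carbon bearing the para-fluorophenyl group meets the alkyne carbon bearing the methyl group, and the nitrogen bearing the other methyl group meets the alkyne carbon bearing the hydrogen. No bond breaks. C3-N4 and C9-C8, both triple on the left as drawn, are ring bonds on the right. N4-N7 links the same two atoms on both sides.

What does the product carry? The product `C[c:9]1[cH:8][n:7](C)[n:4][c:3]1-c1ccc(F)cc1` is a pyrazole, a ring of five atoms as drawn. Going round it, one meets N7, N4, C3, C9 and C8, and then N7 again. The methyl group stays on N7, the para-fluorophenyl group on C3, the other methyl group on C9 and the hydrogen on C8. The para-fluorophenyl group and the methyl group on C9 now stand on neighbouring ring atoms. The formal charges of the left side are gone.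

What shape do the reacting atoms take between these two ends? At the saddle point C3, N4, N7, C8 and C9 form a ring of five atoms. From that saddle point the path was followed down to both ends.

At B3LYP-D3(BJ)/def2-SVP in the gas phase: electronic energies, counted from the complex of the two partners; a bond's progress is the share made of its change in Wiberg bond order between the path's two ends. 12.2 kcal/mol up to the saddle point, -103.0 kcal/mol from end to end of the path. At the saddle point C3-C9 measures 2.40 Å (bond order 0.20) and N7-C8 measures 2.34 Å (bond order 0.21). The 149 steps of its class, computed alike, have a median of 15% for how far the two forming bonds have come at the saddle point, and eight of ten lie between 13% and 17%; here it is 16% on the mean: this step lies at the upper edge of that span, within a point of its end. Up to a reaction energy of -107.9 kcal/mol, their median, these steps make up the more downhill half, with saddle points at a median of 14%; the other half at 16%: 2 points apart, the more downhill half the less far along, but step by step the tie is weak (a correlation of +0.44 between reaction energy and progress; under +0.50): in this class the two halves do not part clearly; this step is of the less downhill half. The 87 classes computed alike, cut in three by their median reaction energies: in the most downhill third (-107.9 kcal/mol to -31.5 kcal/mol) the classes' saddle points lie at a median of 27%, in the middle third at 39%, in the third at the uphill end (-9.5 kcal/mol to +39.7 kcal/mol) at 51%; this step's class, at -107.9 kcal/mol, is of the first third; for related steps textbooks know this direction, the more downhill the earlier the saddle point, as the Hammond postulate. Within 2 points of the median of this step's class: there lie eight of ten or more of its steps, and so much a next step of the class has to allow for.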